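I start with what the forecaster had in front of it. It could see the structures, the bonds that change, the level and the medium. It could see no number of the calculation: no energy, no length, no bond order. I look at the same drawing now.

The step as drawn: `CC(C)C[C:4]1=[CH:9][C@@H:6](C)[O:3][C:7](=O)[CH2:5]1>>CC(C)C[C:4](/[CH:9]=[CH:6]/C)=[CH2:5].O=[C:7]=[O:3]`

As drawn, from left to right, this step is a retro-hetero-Diels-Alder loss of carbon dioxide from a 3,6-dihydro-2-pyranone to a diene.

I read the ring. It has six atoms: C4, C9, C6, O3, C7 and C5. C4 carries the isobutyl group and shares the drawn double bond with C9. C6 carries a methyl group and is joined to O3. C7 is the carbonyl carbon, bonded to O3 and to C5. C5 is a methylene between C7 and C4.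

Two bonds break: C5-C7 and C6-O3. The ring opens at both places. C7 leaves with O3 and its carbonyl oxygen as carbon dioxide, `O=[C:7]=[O:3]`. The remaining four ring atoms stay in the diene `[CH2:5]=[C:4](/[CH:9]=[CH:6]/C)CC(C)C`. C5-C4 rises to a double bond. C9-C6 rises to a double bond. C4-C9 drops to a single bond. O3-C7 rises to a double bond. That is all I can read off the drawing.

Now the forecaster's reasoning. The forecaster expected C6-O3 to be the longer of the two breaking bonds at the transition state. It reasoned that the methyl group and the neighbouring alkene would stabilise positive charge on C6. It reasoned that O3 would tolerate negative charge in a carboxylate-like fragment. It mistook the methylene at C5, which is allylic and alpha to the carbonyl, for an unactivated one, and so thought that this methylene would give C5-C7 no such polar help. It expected that bond to lag.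

The height of the barrier came next. The forecaster reasoned that losing two sigma bonds would keep the barrier up. It thought that the conjugation gained in the diene would keep the barrier from climbing further. It thought that the stability of carbon dioxide would do the same.

One question remained, the look of the transition state. The forecaster judged that the step would cost enthalpy. It concluded that the transition state would be late, past the midpoint.

I turn to the calculation and take the geometry bond by bond. The carbon-carbon bond comes up now. The path takes C5-C7 at 1.52 Å at the reactant end of the path to C5-C7 at 1.73 Å at the transition state. The forecast of 2.15 Å for C5-C7 came out 0.42 Å too long.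

Now the carbon-oxygen bond. Here I read C6-O3 at 1.44 Å at the reactant end of the path, and then C6-O3 at 2.25 Å at the transition state. The forecast of 2.30 Å for C6-O3 came out 0.05 Å too long, which counts as a hit.

I want a second measure beside the lengths. Bond orders are Wiberg bond orders in the IAO basis and charges are IAO charges, at B3LYP-D3(BJ)/def2-SVP. I compare the two breaking bonds at the saddle point. The bond order of C5-C7 at the transition state, 0.66, is larger than that of C6-O3, 0.24. Three bonds move toward double bonds. I read C5-C4 with a bond order of 1.24 at the transition state, C9-C6 with a bond order of 1.47 and O3-C7 with a bond order of 1.50. The drawn double bond carries C4-C9 with a bond order of 1.40.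

How far have the breaking bonds come? C5-C7 has covered 32% of the way to its product bond order, and C6-O3 has covered 74% of the way to its product bond order. The two breaking bonds have made 53% of their change in bond order on average. The blind forecast that the transition state would be late does not hold: the transition state is central.

What does the whole path look like? The path has a single stage. Along the path C6-O3 changes before C5-C7.

Next I look at where the charge sits, atom by atom. The calculation places a charge of -0.34 e on O3 at the reactant end of the path and a charge of -0.48 e on O3 at the transition state. On the carbon across that break I find a charge of 0.10 e on C6 at the reactant end of the path and a charge of 0.06 e on C6 at the transition state. The methylene carbon shows a charge of -0.32 e on C5 at the reactant end of the path and a charge of -0.32 e on C5 at the transition state. The carbonyl carbon has a charge of 0.52 e on C7 at the reactant end of the path and a charge of 0.53 e on C7 at the transition state.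

Now the energies. The level is ωB97M-V/def2-TZVP//B3LYP-D3(BJ)/def2-SVP in the gas phase and the energies are given in enthalpy, unless something else is named; a barrier is counted from the minimum at the reactant end of the path. I take the balance of the step. It stands at a reaction energy of 2.7 kcal/mol in enthalpy between the minima at the two ends of the path at ωB97M-V/def2-TZVP//B3LYP-D3(BJ)/def2-SVP in the gas phase.

One number remains, the climb. The climb comes out as a barrier in enthalpy above the minimum at the reactant end of the path at ωB97M-V/def2-TZVP//B3LYP-D3(BJ)/def2-SVP in the gas phase that comes to 37.2 kcal/mol. The blind forecast of 42.0 kcal/mol for the barrier in enthalpy above the minimum at the reactant end of the path at ωB97M-V/def2-TZVP//B3LYP-D3(BJ)/def2-SVP in the gas phase came out 4.8 kcal/mol too high.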